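`C[C:6](=[O:7])/[CH:9]=[C:3](/c1ccc(Cl)cc1)[CH3:5]`

How high is the barrier for carrying H5 from C5 over to O7, and how much does that number depend on the level of theory?

Let us begin with the bonds. H5-O7 has to form and H5-C5 has to break. Here is the reaction as drawn: `C[C:6](=[O:7])/[CH:9]=[C:3](/c1ccc(Cl)cc1)[CH3:5]>>C/[C:6]([OH:7])=[CH:9]/[C:3](c1ccc(Cl)cc1)=[CH2:5]`. As drawn, from left to right, this step is a [1,5] sigmatropic shift of hydrogen from a methyl group, cis to the carbonyl group, to the oxygen of an enone or enal, giving a dienol.

Now walk along the chain in the reactant. C5 is a methyl carbon on C3, and C3 also carries the chlorophenyl ring. C3 is joined to C9 by a double bond, C9 is joined to C6 by a single bond, and C6 bears O7 and another methyl group. In the drawn product, C5-C3 rises to a double bond. C3-C9 drops to a single bond. C9-C6 rises to a double bond. C6-O7 drops to a single bond.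

The saddle point and the minima on both sides were optimised at B3LYP-D3(BJ)/def2-SVP, and each other level is a single point on those structures. Two questions are open. How high is the saddle point at the geometry's own level? And what does each of the other levels give?

The setting, unless another is named: electronic energy, B3LYP-D3(BJ)/def2-SVP, the gas phase, with a barrier measured from the reactant at its lowest located minimum. Carrying H5 across costs a 26.1 kcal/mol barrier at B3LYP-D3(BJ)/def2-SVP in the gas phase, in electronic energy, above the reactant at its lowest located minimum. Of the single points, the one with the same basis set comes out at a 26.4 kcal/mol barrier at B3LYP/def2-SVP//B3LYP-D3(BJ)/def2-SVP in the gas phase, in electronic energy, above the reactant at its lowest located minimum. Another functional with another basis set yields a 28.3 kcal/mol barrier at M06-2X/def2-TZVP//B3LYP-D3(BJ)/def2-SVP in the gas phase, in electronic energy, above the reactant at its lowest located minimum. The remaining level in the series yields a 28.6 kcal/mol barrier at ωB97M-V/def2-TZVP//B3LYP-D3(BJ)/def2-SVP in the gas phase, in electronic energy, above the reactant at its lowest located minimum.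

The other end of the path has its own number at each level. For the dienol, the geometry's own level gives a reaction energy of 10.0 kcal/mol at B3LYP-D3(BJ)/def2-SVP in the gas phase, in electronic energy, between the reactant and the product, each at its lowest located minimum. The single point with the same basis set returns a reaction energy of 11.3 kcal/mol at B3LYP/def2-SVP//B3LYP-D3(BJ)/def2-SVP in the gas phase, in electronic energy, between the reactant and the product, each at its lowest located minimum. Next in the series stands a reaction energy of 7.4 kcal/mol at M06-2X/def2-TZVP//B3LYP-D3(BJ)/def2-SVP in the gas phase, in electronic energy, between the reactant and the product, each at its lowest located minimum. The series closes with a reaction energy of 9.1 kcal/mol at ωB97M-V/def2-TZVP//B3LYP-D3(BJ)/def2-SVP in the gas phase, in electronic energy, between the reactant and the product, each at its lowest located minimum.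

How far does each single point stand from the barrier at the geometry's own level? Take them in the same order. Beginning with the shared basis set, set against B3LYP-D3(BJ)/def2-SVP, B3LYP/def2-SVP//B3LYP-D3(BJ)/def2-SVP moves the barrier, counted from the reactant at its lowest located minimum, by 0.3 kcal/mol: the two values count as about the same; both barriers are in electronic energy in the gas phase. Then comes the second single point: set against B3LYP-D3(BJ)/def2-SVP, M06-2X/def2-TZVP//B3LYP-D3(BJ)/def2-SVP raises the barrier, counted from the reactant at its lowest located minimum, by 2.2 kcal/mol; both barriers are in electronic energy in the gas phase. Finally, set against B3LYP-D3(BJ)/def2-SVP, ωB97M-V/def2-TZVP//B3LYP-D3(BJ)/def2-SVP raises the barrier, counted from the reactant at its lowest located minimum, by 2.5 kcal/mol; both barriers are in electronic energy in the gas phase.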